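`CC(C)O[C@H:4]1[CH:6]=[CH:1][CH2:8]1>>CC(C)O/[CH:4]=[CH:6]/[CH:1]=[CH2:8]`

`c1ccc(C[C@H:4]2[CH:6]=[CH:1][CH2:8]2)cc1>>c1ccc(C/[CH:4]=[CH:6]/[CH:1]=[CH2:8])cc1`

The two reactions drawn here belong to one class: read from left to right, each is an electrocyclic ring opening of a cyclobutene.

The two reactions differ at a single position, the group on C4: in the isopropoxy member this carbon bears an isopropoxy group, joined through its oxygen, and in the benzyl member it bears a benzyl group, joined through its methylene carbon. Everything else in the two reactants is drawn alike. Each reactant is a ring of four carbons: C4 is a stereocentre carrying the group and one hydrogen, C6 and C1 are the two alkene carbons, and C8 is a ring methylene. C4 is bonded to C6 and to C8, and C1 is bonded to C6 and to C8. In both members the same bonds change. C4-C8 breaks, and no new connection between atoms forms. C4-C6 rises to a double bond, C1-C8 rises to a double bond, and C6-C1 drops to a single bond. The group stands directly on C4, an atom that loses its bond to C8. Each product is an open chain of four carbons, running C4, C6, C1, C8, with C8 as a terminal methylene: a diene with the group on C4 and the C4-C6 double bond drawn E.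

Gaps of 1.0 kcal/mol or less are left uncalled; both members' barriers are counted from the reactant at its lowest located minimum; the barriers are given in electronic energy, all of them at B3LYP-D3(BJ)/def2-SVP; the energies in both media rest on the geometries optimised in the gas phase.

In the gas phase, the isopropoxy member has a barrier of 23.1 kcal/mol and the benzyl member one of 33.4 kcal/mol; the isopropoxy member's is the lower by 10.3 kcal/mol.

In a conductor-like polarizable continuum model of acetonitrile one finds a barrier of 23.3 kcal/mol for the isopropoxy member and of 33.0 kcal/mol for the benzyl member, a gap of 9.7 kcal/mol with the isopropoxy member as the lower.

The barriers move by +0.2 kcal/mol for the isopropoxy member and by -0.4 kcal/mol for the benzyl member between the gas phase and the conductor-like model of acetonitrile; with its sign, as the benzyl member's barrier less the isopropoxy member's, the gap reads +10.3 kcal/mol and then +9.7 kcal/mol: a move of 0.6 kcal/mol.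

Among 177 counted pairs that 120 reactions of the class form, a gap moves by 0.2 kcal/mol in the median where a barrier moves by 0.2 kcal/mol (sizes alone), and by 0.4 kcal/mol or less in eight pairs of ten; of the 110 pairs whose gap is called in the gas phase, the order in the conductor-like model of acetonitrile is the same in 108, the reverse in none and too close to call in 2; this pair is one of those counted.

With a further pair of the class in view, carry the gap over from the gas phase to the conductor-like model of acetonitrile unchanged and allow 0.4 kcal/mol, which covers eight cases of ten; the barriers themselves move no further in this class: 0.2 kcal/mol in the median against 0.2 kcal/mol; these numbers leave aside how near the continuum model comes to the truth.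

For this pair the gap's move is 0.6 kcal/mol: beyond the 0.4 kcal/mol that covers eight cases of ten; the pair's order holds: the isopropoxy member has the lower barrier in the gas phase and in the conductor-like model of acetonitrile.

How often such an estimate holds was counted on some computed cases of the class; for further cases it may hold less often.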